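Question: how do the barriers of two hydrogen transfers read in five kinds of energy, from electronic energy to free energy, and what do the two sets of numbers say side by side?

The first reaction is `[H]/N=[CH:7]/[C:13](=[N:8]/N)[NH2:11]>>N=[C:7]=[C:13]([NH:8]N)[NH2:11]` and the second reaction is `C=[C:12]([CH:6]=[CH2:14])[CH2:9][NH:10]C>>C[N:10]=[CH2:9].C=[C:12]=[CH:6][CH3:14]`.

The first reaction starts from one open-chain molecule, the reactant `[H]/N=[CH:7]/[C:13]([NH2:11])=[N:8]/N`. It holds two carbon atoms, four nitrogen atoms and hydrogen, and it carries no formal charge. C7 is an imine carbon. It is doubly bonded to a nitrogen that bears one hydrogen, it bears H7, and it is singly bonded to C13. C13 has three neighbours: C7, the amino nitrogen N11, and N8, to which it is doubly bonded. N8 in turn carries a terminal amino group, so two nitrogen atoms stand in a row at that end of the chain. What changes is the place of H7. C7-H7 breaks and N8-H7 forms, with C13 standing between the atom that gives the hydrogen and the atom that takes it. The double bonds are redrawn to go with this. In the product `N=[C:7]=[C:13]([NH2:11])[NH:8]N` the link from C13 to N8 is drawn single, and C7 is drawn with two cumulated double bonds, one to its imine nitrogen and one to C13. N8 now bears a hydrogen and an amino group, which makes it the inner nitrogen of a hydrazino group. The amino group on N11 stays on C13, drawn single on both sides of the arrow. The product is again one molecule, with the same atoms as the reactant. How high is the barrier to this shift?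

Each barrier is counted from the minimum at the reactant end of the path; all stand at ωB97M-V/def2-TZVP on geometries from B3LYP-D3(BJ)/def2-SVP in the gas phase. The frequencies at B3LYP-D3(BJ)/def2-SVP give the zero-point and thermal terms; the temperature is 298.15 K.

The first reaction's barrier in kcal/mol: electronic energy 61.9; with zero-point energy 57.9; enthalpy 58.2; free energy (harmonic, 1 atm) 57.2; free energy (low modes after Grimme, 1 M) 57.4.

The second reaction also starts from one open-chain, uncharged molecule, the reactant `[CH2:14]=[CH:6][C:12](=C)[CH2:9][NH:10]C`. It holds six carbon atoms and one nitrogen atom. C12 is the branching point. It is doubly bonded to a terminal methylene group, it bears a vinyl group made of C6 and the terminal C14, and it is singly bonded to the methylene carbon C9. C9 leads on to N10, a secondary amine nitrogen that carries a methyl group and H10. Here the hydrogen travels from nitrogen to carbon. N10-H10 breaks, C14-H10 forms, and C9-C12 breaks, so that two bonds break and one forms. The remaining bonds along the way are redrawn: C9-N10 rises to a double bond, C6-C12 rises to a double bond, and C14-C6 drops to a single bond. At the transition state the reacting atoms H10, N10, C9, C12, C6 and C14 form a ring of six atoms. Two molecules are there at the end. One is the imine `[CH2:9]=[N:10]C`, with its methyl group still on N10 and C9 turned into a terminal methylene carbon. The other is the allene `C=[C:12]=[CH:6][CH3:14]`, in which C12 holds two cumulated double bonds and C14, now with the former H10, is a methyl group. How high is this barrier in the same five kinds of energy?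

From electronic energy to free energy, the second reaction's barrier in kcal/mol reads 62.9, 57.6 (zero-point energy added), 57.4 (enthalpy), 58.0 (free energy, harmonic, 1 atm), 57.8 (free energy, low modes after Grimme, 1 M).

Read off the drawings, the two reactions are alike in several points. Each begins with one uncharged chain molecule, each moves one hydrogen between a carbon and a nitrogen, and each ends with a carbon that holds two cumulated double bonds. They differ in several points too. The hydrogen leaves carbon for nitrogen in the one and leaves nitrogen for carbon in the other, the elements are shared out differently between carbon and nitrogen, and a carbon-carbon bond is given up in one of them alone. On the count of molecules and on the hydrogen, the second reaction's one reactant molecule ends as two molecules, the first reaction's stays one; in both a hydrogen is among the atoms whose bonds form or break.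

What does zero-point energy do to each barrier? In the calculation, zero-point energy shifts the second reaction's barrier by -5.3 kcal/mol and the first reaction's by -4.0 kcal/mol; 1.3 kcal/mol lies between the two steps, and the lower one is the second reaction's. For the step that comes behind the enthalpy, going from enthalpy to free energy (harmonic, 1 atm) moves the second reaction's barrier by +0.6 kcal/mol and the first reaction's by -1.0 kcal/mol: the second reaction's step is the higher by 1.6 kcal/mol.

How does each zero-point step stand among other computed reactions of its own kind? Among these, -4.0 kcal/mol is the first reaction's zero-point step; the 5,426 computed reactions in which one molecule stays one have a median of -2.2 kcal/mol, with the first tenth at -3.9 kcal/mol and the last at -0.9 kcal/mol: it lies below the first. For its part, the second reaction's zero-point step, -5.3 kcal/mol, lies between the first and the last tenth of the 1,593 computed reactions in which one molecule ends as more: median -4.2 kcal/mol, first and last tenth -6.1 kcal/mol and -2.3 kcal/mol.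

From 1 atm to 1 M neither free-energy barrier moves: in each reaction one species becomes one saddle point.

Setting the two barriers against each other, the calculation finds that the first reaction's barrier less the second's is -1.0 kcal/mol in electronic energy and -0.4 kcal/mol in free energy (low modes after Grimme, 1 M): the gap moves by less than 1.0 kcal/mol. Finally, the zero-point step is the lower for the reaction whose molecule ends as more, as in 73 of 100 pairs of this kind.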